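I start from the drawing: `N#Cc1ccc([C@@H:1]([CH:6]=[CH2:8])[S:5][C:2]#[N:9])cc1>>N#Cc1ccc(/[CH:1]=[CH:6]/[CH2:8][N:9]=[C:2]=[S:5])cc1`. C1 carries a benzene ring with a cyano group at the opposite corner. C1 also carries the vinyl unit of C6 and C8, and the sulfur S5. S5 sits on C2, and C2 has a triple bond to N9. C8 is a methylene end.

Which bonds must change? N9-C8 forms. S5-C1 breaks. C1-C6 rises to a double bond, and C6-C8 drops to a single bond. C2-S5 rises to a double bond. N9-C2 goes from triple to double.

The step drawn here, read from left to right, is a [3,3]-sigmatropic rearrangement of an allylic cyanate or thiocyanate to an isocyanate or isothiocyanate.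

At the transition state the reacting atoms form a ring of six atoms. I settle that and turn to the height of the climb.

The forecaster reasoned that the benzylic C1 should weaken S5-C1 and ease the barrier. It thought the sulfur end would stretch readily. It judged the nitrogen end a good nucleophile toward the terminal C8. On the energy of the whole step, the forecaster expected a clear release. It judged the isothiocyanate group the more stable one. It reasoned that the new double bond should gain conjugation with the ring. It expected both effects to add up.

Now I need numbers. Unless the sentence names something else, read every energy as electronic energy at ωB97M-V/def2-TZVP on geometries from B3LYP-D3(BJ)/def2-SVP in the gas phase and every barrier as measured from the reactant at its lowest located minimum.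

The calculation gives a barrier of 22.3 kcal/mol above the reactant at its lowest located minimum, in electronic energy at ωB97M-V/def2-TZVP//B3LYP-D3(BJ)/def2-SVP in the gas phase. The blind forecast of 23.0 kcal/mol for the barrier in electronic energy above the reactant at its lowest located minimum at ωB97M-V/def2-TZVP//B3LYP-D3(BJ)/def2-SVP in the gas phase turned out 0.7 kcal/mol too high, which counts as a hit.

I commit to that value and change the kind of energy. Zero-point energy is the energy of vibration that a molecule keeps even in its lowest state. With that term in, I have a barrier of 21.9 kcal/mol above the reactant at its lowest located minimum, in electronic energy with zero-point energy at ωB97M-V/def2-TZVP//B3LYP-D3(BJ)/def2-SVP in the gas phase. Then I move to enthalpy and reach a barrier of 21.5 kcal/mol above the reactant at its lowest located minimum, in enthalpy at ωB97M-V/def2-TZVP//B3LYP-D3(BJ)/def2-SVP in the gas phase. Free energy comes next, with a barrier of 22.5 kcal/mol above the reactant at its lowest located minimum, in free energy (harmonic, 1 atm) at ωB97M-V/def2-TZVP//B3LYP-D3(BJ)/def2-SVP in the gas phase. A change in the low modes brings a barrier of 22.4 kcal/mol above the reactant at its lowest located minimum, in free energy (low modes after Grimme, 1 atm) at ωB97M-V/def2-TZVP//B3LYP-D3(BJ)/def2-SVP in the gas phase. The standard state remains, and I set a barrier of 22.5 kcal/mol above the reactant at its lowest located minimum, in free energy (harmonic, 1 M) at ωB97M-V/def2-TZVP//B3LYP-D3(BJ)/def2-SVP in the gas phase beside a barrier of 22.4 kcal/mol above the reactant at its lowest located minimum, in free energy (low modes after Grimme, 1 M) at ωB97M-V/def2-TZVP//B3LYP-D3(BJ)/def2-SVP in the gas phase.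

Where does the count start? The path itself begins at a minimum of its own. From that start the calculation has a barrier of 22.7 kcal/mol above the minimum at the reactant end of the path, in electronic energy at ωB97M-V/def2-TZVP//B3LYP-D3(BJ)/def2-SVP in the gas phase.

Now I go to where the step leads.

The step shows a -8.8 kcal/mol reaction energy between the reactant and the product, each at its lowest located minimum, in electronic energy at ωB97M-V/def2-TZVP//B3LYP-D3(BJ)/def2-SVP in the gas phase. The blind forecast of -17.0 kcal/mol for the reaction energy in electronic energy between the reactant and the product, each at its lowest located minimum at ωB97M-V/def2-TZVP//B3LYP-D3(BJ)/def2-SVP in the gas phase turned out 8.2 kcal/mol too low.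

The path shows a -7.7 kcal/mol reaction energy between the minima at the two ends of the path, in electronic energy at ωB97M-V/def2-TZVP//B3LYP-D3(BJ)/def2-SVP in the gas phase.

The calculation adds a -16.9 kcal/mol reaction energy between the minima at the two ends of the path, in electronic energy at B3LYP-D3(BJ)/def2-SVP in the gas phase.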